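Look first at what you are given: `C[C:9]#[N+:5][CH2-:3].C[C:1](C1CC1)=[CH2:2]>>C[C:9]1=[N:5][CH2:3][CH2:2][C@:1]1(C)C1CC1`. In the first partner, C9 carries a methyl group and is triple-bonded to N5, which bears the positive charge. Next to N5 sits C3, a methylene end with the negative charge. In the alkene, C1 carries a methyl group and a cyclopropyl group, while C2 is a bare methylene end. As drawn, from left to right, this step is a 1,3-dipolar cycloaddition of a nitrile ylide to an alkene. Two bonds form, C9-C1 and C3-C2, while C1-C2 drops to a single bond and C9-N5 drops to a double bond.

What should you expect from these structures? The forecaster reasoned that this high-energy dipole should pay a small distortion penalty. It expected the addition to the alkene to go easily for that reason. And the energy released? The forecaster reasoned that trading a pi bond and a charge-separated dipole for two strong sigma bonds should release a great deal of energy. It expected the quaternary carbon at C1 to trim that release slightly.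

So how high is the barrier? First fix the terms: unless something else is named, an energy here is an electronic energy at ωB97M-V/def2-TZVP on geometries from B3LYP-D3(BJ)/def2-SVP in the gas phase, and a barrier is counted from the separated molecules. The calculation gives an 8.3 kcal/mol barrier in electronic energy above the separated molecules at ωB97M-V/def2-TZVP//B3LYP-D3(BJ)/def2-SVP in the gas phase. The blind forecast of 12.0 kcal/mol for the barrier in electronic energy above the separated molecules at ωB97M-V/def2-TZVP//B3LYP-D3(BJ)/def2-SVP in the gas phase was 3.7 kcal/mol too high.

Now you can change the kind of energy, one step at a time. Include the vibrational ground state and you reach a 9.2 kcal/mol barrier in electronic energy with zero-point energy above the separated molecules at ωB97M-V/def2-TZVP//B3LYP-D3(BJ)/def2-SVP in the gas phase. What is the enthalpy of activation? It is the heat taken up at constant pressure in going from the reactants to the saddle point. Here the figure is an 8.8 kcal/mol barrier in enthalpy above the separated molecules at ωB97M-V/def2-TZVP//B3LYP-D3(BJ)/def2-SVP in the gas phase. The free energy comes next, with a 21.2 kcal/mol barrier in free energy (harmonic, 1 atm) above the separated molecules at ωB97M-V/def2-TZVP//B3LYP-D3(BJ)/def2-SVP in the gas phase. Going from electronic energy to free energy (harmonic, 1 atm) at B3LYP-D3(BJ)/def2-SVP in the gas phase raises the barrier, counted from the separated molecules, by 12.9 kcal/mol. Treat the low modes differently and you arrive at a 21.8 kcal/mol barrier in free energy (low modes after Grimme, 1 atm) above the separated molecules at ωB97M-V/def2-TZVP//B3LYP-D3(BJ)/def2-SVP in the gas phase. Return to the harmonic treatment, change the standard state, and you find a 19.3 kcal/mol barrier in free energy (harmonic, 1 M) above the separated molecules at ωB97M-V/def2-TZVP//B3LYP-D3(BJ)/def2-SVP in the gas phase. Apply both changes and you reach a 19.9 kcal/mol barrier in free energy (low modes after Grimme, 1 M) above the separated molecules at ωB97M-V/def2-TZVP//B3LYP-D3(BJ)/def2-SVP in the gas phase.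

Now keep the geometries and vary the method. On the geometries optimised at B3LYP-D3(BJ)/def2-SVP, the saddle point's and those of the minima on both sides, the barrier in electronic energy above the separated molecules in the gas phase comes to 5.3 kcal/mol at B3LYP-D3(BJ)/def2-SVP, 4.1 kcal/mol at B3LYP-D3(BJ)/6-31G(d), 8.8 kcal/mol at M06-2X/def2-TZVP, 7.4 kcal/mol at ωB97X-D/def2-SVP and 8.3 kcal/mol at ωB97M-V/def2-TZVP. Set each one beside the level that produced the geometries. Set against B3LYP-D3(BJ)/def2-SVP, B3LYP-D3(BJ)/6-31G(d)//B3LYP-D3(BJ)/def2-SVP lowers the barrier, counted from the separated molecules, by 1.2 kcal/mol, both in electronic energy in the gas phase. Set against B3LYP-D3(BJ)/def2-SVP, ωB97X-D/def2-SVP//B3LYP-D3(BJ)/def2-SVP raises the barrier, counted from the separated molecules, by 2.1 kcal/mol, both in electronic energy in the gas phase. Set against B3LYP-D3(BJ)/def2-SVP, M06-2X/def2-TZVP//B3LYP-D3(BJ)/def2-SVP raises the barrier, counted from the separated molecules, by 3.5 kcal/mol, both in electronic energy in the gas phase.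

What does a surrounding solvent do to the barrier? You have two solvents here, with two models each. Going from the gas phase to a conductor-like polarizable continuum model of toluene at B3LYP-D3(BJ)/def2-SVP, in electronic energy, moves the barrier, counted from the separated molecules, by 1.0 kcal/mol, which counts as about the same. Going from the gas phase to the SMD (solvation model based on density) continuum model of toluene at B3LYP-D3(BJ)/def2-SVP, in electronic energy, raises the barrier, counted from the separated molecules, by 1.6 kcal/mol. Going from the gas phase to a conductor-like polarizable continuum model of acetonitrile at B3LYP-D3(BJ)/def2-SVP, in electronic energy, raises the barrier, counted from the separated molecules, by 1.8 kcal/mol. Going from the gas phase to the SMD (solvation model based on density) continuum model of acetonitrile at B3LYP-D3(BJ)/def2-SVP, in electronic energy, raises the barrier, counted from the separated molecules, by 2.0 kcal/mol.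

Where does the step lead? The path ends with a reaction energy of -71.9 kcal/mol in electronic energy between the minima at the two ends of the path at ωB97M-V/def2-TZVP//B3LYP-D3(BJ)/def2-SVP in the gas phase. Its ends also show a reaction energy of -63.6 kcal/mol in electronic energy between the minima at the two ends of the path at B3LYP-D3(BJ)/def2-SVP in the gas phase. The step has a reaction energy of -76.4 kcal/mol in electronic energy between the separate, relaxed molecules of the two sides at ωB97M-V/def2-TZVP//B3LYP-D3(BJ)/def2-SVP in the gas phase. The blind forecast of -55.0 kcal/mol for the reaction energy in electronic energy between the separate, relaxed molecules of the two sides at ωB97M-V/def2-TZVP//B3LYP-D3(BJ)/def2-SVP in the gas phase was 21.4 kcal/mol too high.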